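`N[C:1]12C3[CH:4]1C1[CH:3]3[C:9]12N`

Three bonds carry this rearrangement: C4-C3 forms, C1-C4 breaks, and C9-C3 breaks. The starting cage is `N[C:1]12C3[CH:4]1C1[CH:3]3[C:9]12N`, a compact polycycle in which C1 and C9 are joined to each other and each bears an amino group. C1 is also tied to C4, and C9 to C3. In the product `N[C:1]1=[C:9](N)C2[CH:4]3C1[CH:3]23` those two ties are gone, C4 and C3 are joined to one another, and C1-C9 rises to a double bond, now drawn as an alkene with an amino group at each end. No atom leaves and none arrives; the cage simply reconnects itself.

At the saddle point the reacting atoms C1, C4, C3 and C9 form a ring of four atoms. The saddle point and the minima on either side of it were optimised at B3LYP-D3(BJ)/def2-SVP, and the other levels were then applied as single points to those same structures.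

As somebody who has to decide whether to trust a number from a paper, I ask plain things. How high is the climb out of the cage? What does each level say about it? How many kilocalories separate one answer from another?

A word on bookkeeping comes before any energy: barriers are counted from the minimum at the reactant end of the path; unless something else is named they are given in electronic energy, in the gas phase, at B3LYP-D3(BJ)/def2-SVP.

For the climb out of the cage, the barrier in electronic energy above the minimum at the reactant end of the path in the gas phase, always with the saddle point and the minima on both sides as optimised at B3LYP-D3(BJ)/def2-SVP, comes to 34.6 kcal/mol at B3LYP-D3(BJ)/def2-SVP, 34.7 kcal/mol at B3LYP/def2-SVP and 40.8 kcal/mol at ωB97M-V/def2-TZVP.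

The energy released is a separate question, so it gets its own paragraph. At the geometry's own level the calculation finds a reaction energy of -39.1 kcal/mol in electronic energy between the minima at the two ends of the path at B3LYP-D3(BJ)/def2-SVP in the gas phase. Next comes a reaction energy of -38.8 kcal/mol in electronic energy between the minima at the two ends of the path at B3LYP/def2-SVP//B3LYP-D3(BJ)/def2-SVP in the gas phase. The third entry is a reaction energy of -35.1 kcal/mol in electronic energy between the minima at the two ends of the path at ωB97M-V/def2-TZVP//B3LYP-D3(BJ)/def2-SVP in the gas phase.

Now the shifts in the barrier against the geometry's own level, taken in the same order. In electronic energy in the gas phase, the change from B3LYP-D3(BJ)/def2-SVP to B3LYP/def2-SVP//B3LYP-D3(BJ)/def2-SVP moves the barrier, counted from the minimum at the reactant end of the path, by 0.1 kcal/mol, which counts as about the same. For the remaining level, in electronic energy in the gas phase, the change from B3LYP-D3(BJ)/def2-SVP to ωB97M-V/def2-TZVP//B3LYP-D3(BJ)/def2-SVP raises the barrier, counted from the minimum at the reactant end of the path, by 6.2 kcal/mol.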